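`COC(=O)c1cc[nH:9]c(=[S:1])c1.[OH2:3]`

Two bonds have to form, H9-O3 and S1-H3, and two have to break, H9-N9 and O3-H3, in `COC(=O)c1cc[nH:9]c(=[S:1])c1.[OH2:3]>>COC(=O)c1cc[n:9]c([SH:1])c1.[OH2:3]`. The step drawn here, read from left to right, is a tautomerisation by a 1,3-proton shift over one relay molecule. Read the drawing and take nothing more on trust. The ring has six atoms on both sides, and the ester group stands on it unchanged. On the left, N9 carries H9, and S1 is doubly bonded to the ring carbon next to N9 and carries no hydrogen. On the right, S1 carries the former H3 and N9 carries no hydrogen. The oxygen O3 holds H3 on the left and the former H9 on the right, so the hydrogen found on S1 is a different atom from the one that stood on N9.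

Any number needs its terms stated: the level is B3LYP-D3(BJ)/ma-def2-SVP (with p functions on hydrogen) in a conductor-like polarizable continuum model of water, the energies are given in electronic energy and a barrier is counted from the complex of the two partners, unless something else is named; the geometries were optimised in that medium too. The bond orders are of Wiberg's kind, in the IAO basis.

Where along the path does the transition state stand? The transition state is reached at 51% of the stretch of the path in which the bonds change.

Now H9, bound to N9 on the left and to O3 on the right. Do H9-N9 and H9-O3 change as a pair, or apart? Along the path H9-O3 and H9-N9 change together.

Then H3, bound to O3 on the left and to S1 on the right. What do all four bonds around H9 and H3 look like at the top of the climb? At 51% of the stretch of the path in which the bonds change, the electronic energy at B3LYP-D3(BJ)/ma-def2-SVP (with p functions on hydrogen) in a conductor-like polarizable continuum model of water is 17.4 kcal/mol above the complex of the two partners, with H9-O3 at 1.07 Å (bond order 0.59), S1-H3 at 1.66 Å (0.49), H9-N9 at 1.53 Å (0.28), O3-H3 at 1.21 Å (0.43).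

Which of the two forming bonds has come further there, H9-O3 or S1-H3? At the transition state, H9-O3 is further along than S1-H3.

How far have the four changing bonds travelled in bond order at that point? The four forming and breaking bonds have made 62% of their change in bond order at the transition state, on average: by that measure (under 40% early, over 60% late) it is late; where it lies on the way, in per cent of the stretch, is another measure.

How high is the barrier, then? It comes out as a 17.4 kcal/mol barrier at B3LYP-D3(BJ)/ma-def2-SVP (with p functions on hydrogen) in a conductor-like polarizable continuum model of water, in electronic energy, above the complex of the two partners. A second estimate stands at an 18.0 kcal/mol barrier at ωB97M-V/def2-TZVP//B3LYP-D3(BJ)/ma-def2-SVP (with p functions on hydrogen) in a conductor-like polarizable continuum model of water, in electronic energy, above the complex of the two partners.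

The path runs in one stage.

Back to S1-H3 and O3-H3, further down the path: what has become of them, and of the bonds at H9? At 99% of the stretch of the path in which the bonds change, the electronic energy at B3LYP-D3(BJ)/ma-def2-SVP (with p functions on hydrogen) in a conductor-like polarizable continuum model of water is 10.5 kcal/mol above the complex of the two partners, with H9-O3 at 1.00 Å (bond order 0.72), S1-H3 at 1.37 Å (0.88), H9-N9 at 1.75 Å (0.15), O3-H3 at 1.83 Å (0.09). The calculation gives a 9.4 kcal/mol reaction energy at B3LYP-D3(BJ)/ma-def2-SVP (with p functions on hydrogen) in a conductor-like polarizable continuum model of water, in electronic energy, between the minima at the two ends of the path.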